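Working through `[CH2:5]=[N+:7]=[N-:6].C[C:1](C)=[N:2]C(F)(F)F>>C[C:1]1(C)[CH2:5][N:7]=[N:6][N:2]1C(F)(F)F`, the bonds to make are C5-C1 and N6-N2; nothing is drawn as breaking outright, but C5-N7 and C1-N2 each drops to a single bond. The step drawn here, read from left to right, is a 1,3-dipolar cycloaddition of a diazo compound to an imine. The diazo compound is diazomethane. C5 is a methylene end with two hydrogens, double-bonded to the central nitrogen N7, and N7 is double-bonded in turn to the terminal nitrogen N6. As drawn, N7 carries the formal plus charge and N6 the formal minus charge. The imine has its double bond between C1 and N2; C1 bears two methyl groups and N2 bears a trifluoromethyl group. The new C5-C1 bond joins the methylene carbon to the imine carbon, and the new N6-N2 bond joins the terminal nitrogen to the imine nitrogen. The product is a neutral five-membered ring of C1, C5, N7, N6 and N2. In it, C1 carries its two methyl groups, C5 and N2, while N2 has three single bonds: to C1, to N6 and to the trifluoromethyl carbon. A solvent model enters by single points alone, on the geometries optimised in the gas phase; the level is B3LYP-D3(BJ)/def2-SVP throughout, and the kind of energy is electronic; every barrier is taken from the separated molecules. For this step the calculation gives a barrier of 10.4 kcal/mol in a conductor-like polarizable continuum model of acetonitrile and of 9.2 kcal/mol in the SMD (solvation model based on density) continuum model of acetonitrile, and the shift is -1.2 kcal/mol. In the class as counted, 65 steps, the barrier shifts by a median of -0.9 kcal/mol, in eight of ten steps by -1.5 kcal/mol to -0.4 kcal/mol; this step belongs to those counted and lies within that span. For a further step that belongs to this class, take 0.9 kcal/mol off its barrier in the conductor-like model of acetonitrile to estimate the one in the SMD model of acetonitrile; the margin on that is 0.6 kcal/mol, the span's greatest distance from the median; such a margin leaves each model's own error aside; more than half of the median shift is margin here (0.6 kcal/mol of 0.9 kcal/mol): the direction carries to a further step, the size much less so. Carried out on this step, the rule gives 10.4 kcal/mol less 0.9 kcal/mol, that is 9.5 kcal/mol; in the SMD model of acetonitrile the calculation finds 9.2 kcal/mol; the two lie 0.3 kcal/mol apart, inside the margin; with nothing taken off the gap would be 1.2 kcal/mol.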